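`CCC(C)(C)[C:3]#[CH:8].C[S:6][OH:2]`

C3 carries a tertiary alkyl group: two methyl groups and an ethyl group on one carbon. C8, at the other end of the triple bond, is a terminal carbon with a single hydrogen. On the other molecule, S6 bears a methyl group and O2, and O2 bears H2. The whole change as drawn is `CCC(C)(C)[C:3]#[CH:8].C[S:6][OH:2]>>CCC(C)(C)[C:3](=[CH2:8])[S@:6](C)=[O:2]`. The step drawn here, read from left to right, is a syn addition of a sulfenic acid to an alkyne over five centres, giving the vinyl sulfoxide. As drawn, C8-H2 and C3-S6 form and O2-H2 breaks. In the drawn product, C3 holds S6 and the tertiary alkyl group, C8 is a methylene end with the former H2 on it, and O2 is the sulfinyl oxygen on S6, with the methyl group still on sulfur.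

A chemist with only these drawings would start from the sulfur. The forecaster pictured one transition state for all three bond changes. The forecaster reasoned that the lone pair on S6 would be the attacking end and that the alkyne would be a poor partner for it. S6 should therefore do the work at C3 before C8 could take up a proton. O2-H2 should change ahead of C8-H2. The forecaster concluded that the path would run in two stages through that single transition state. Sulfur would attach to C3, and the proton would then be delivered to C8. The forecaster judged that the transition state would be central. The forecaster assumed that the tertiary alkyl group and the methyl on sulfur would raise the barrier.

Now for the calculation. What follows is electronic energy at B3LYP-D3(BJ)/def2-SVP in the gas phase wherever nothing else is named, with each barrier counted from the complex of the two partners. By bond order is meant the Wiberg bond order in the IAO basis. The bonds to watch along the path are C8-H2, C3-S6 and O2-H2. In the calculation, at 4% of the stretch of the path in which the bonds change the electronic energy at B3LYP-D3(BJ)/def2-SVP in the gas phase is 8.1 kcal/mol above the complex of the two partners, with C8-H2 at 1.87 Å (bond order 0.07), C3-S6 at 2.85 Å (0.07), O2-H2 at 0.99 Å (0.78).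

Where does the transition state lie? The transition state lies at 52% of the stretch of the path in which the bonds change. On the character of that saddle point, the blind forecast that the transition state would be central holds: the three forming and breaking bonds have made 41% of their change in bond order at the transition state, on average: by that measure (under 40% early, over 60% late) it is central; where it lies on the way, in per cent of the stretch, is another measure. Looking again at C3-S6 and O2-H2, we find that at 50% of the stretch of the path in which the bonds change the electronic energy at B3LYP-D3(BJ)/def2-SVP in the gas phase is 17.0 kcal/mol above the complex of the two partners, with C8-H2 at 1.49 Å (bond order 0.31), C3-S6 at 2.43 Å (0.33), O2-H2 at 1.11 Å (0.57). At 50% of that stretch the path is not yet at its end: the energy there lies 31.2 kcal/mol above the minimum at the product end of the path. The calculation finds a reaction energy in electronic energy between the minima at the two ends of the path at B3LYP-D3(BJ)/def2-SVP in the gas phase that comes to -14.2 kcal/mol.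

How high is the climb to the transition state? The calculation gives a 20.1 kcal/mol barrier in electronic energy above the complex of the two partners at ωB97M-V/def2-TZVP//B3LYP-D3(BJ)/def2-SVP in the gas phase. Next to it stands a 17.1 kcal/mol barrier in electronic energy above the complex of the two partners at B3LYP-D3(BJ)/def2-SVP in the gas phase. The blind forecast of 26.0 kcal/mol for the barrier in electronic energy above the complex of the two partners at B3LYP-D3(BJ)/def2-SVP in the gas phase was 8.9 kcal/mol too high.

Do the bonds change together or one after the other? The blind forecast that the path would run in two stages does not hold: along the path the bonds change in one stage. Turning to the two bonds at H2, the forecast that O2-H2 would change before C8-H2 along the path does not hold: along the path O2-H2 and C8-H2 change together. At the transition state, O2-H2 and C8-H2 are about equally far along. A basis as small as def2-SVP describes oxidised sulfur poorly. B3LYP-D3(BJ)/def2-SVP puts this step's reaction energy too high: on the same geometries ωB97M-V/def2-TZVP gives -21.3 kcal/mol.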